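`C[C:4](C)=[CH2:5].FC(F)(F)[C:9](=[O:8])[O:1][OH:2]>>C[C:4]1(C)[CH2:5][O:2]1.FC(F)(F)[C:9]([OH:8])=[O:1]`

`C[C:4](C)=[CH2:5].C[C:9](=[O:8])[O:1][OH:2]>>C[C:4]1(C)[CH2:5][O:2]1.C[C:9]([OH:8])=[O:1]`

The pair shown is made of two reactions of a single class: from left to right as drawn, an epoxidation of an alkene by a peracid (the Prilezhaev reaction) each time.

Same alkene on the left of the trifluoromethyl member and of the methyl member, and same epoxide on the right. The alkene has its double bond between C5, a methylene end, and C4, which carries two methyl groups. The epoxide is a three-membered ring with one oxygen. Beside the alkene on the left stands the peracid: C9 carries O8 as its carbonyl oxygen and O1 by a single bond, O1 is joined to O2, and O2 holds H2. Beside the epoxide on the right stands a carboxylic acid, with O1 now the carbonyl oxygen on C9 and the former H2 on O8. For both members, new on the right: C5-O2 and C4-O2, which close the ring, and H2-O8. Gone: O2-H2 and O2-O1. C5-C4 drops to a single bond, C9-O8 drops to a single bond, and O1-C9 rises to a double bond. The one changed group is the one on C9: trifluoromethyl in the trifluoromethyl member, methyl in the methyl member. On both sides it is bonded directly to C9, one of the atoms whose bonds change, and none of the changing bonds lies inside the group.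

The same structures, those optimised in the gas phase, are used in both media; reaction energies are ranked with their signs, the more negative being the lower, and not ranked at 1.0 kcal/mol or less apart; the four reaction energies are electronic energies, computed at B3LYP-D3(BJ)/def2-SVP; right-hand side less left-hand side, taken between the separate, relaxed molecules of the two sides: that is either member's reaction energy.

The reaction energies in the gas phase are -52.6 kcal/mol (the trifluoromethyl member) and -49.0 kcal/mol (the methyl member): a difference of 3.6 kcal/mol, and the trifluoromethyl member lies lower.

The trifluoromethyl member has a reaction energy of -54.8 kcal/mol in a conductor-like polarizable continuum model of toluene, the methyl member one of -50.5 kcal/mol: the trifluoromethyl member is lower in reaction energy by 4.3 kcal/mol.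

The difference, the methyl member's reaction energy less the trifluoromethyl member's, is what a formal exchange would cost or give: the methyl member's reaction forwards together with the trifluoromethyl member's backwards.

As the medium changes, the trifluoromethyl member's reaction energy shifts by -2.2 kcal/mol, the methyl member's by -1.5 kcal/mol; the difference between the two changes by 0.7 kcal/mol, from +3.6 kcal/mol to +4.3 kcal/mol.

For 570 pairs from 412 reactions of the class, one reaction energy shifts by 1.5 kcal/mol and a pair's difference by 0.2 kcal/mol (median sizes); in eight pairs out of ten the difference changes by 0.5 kcal/mol at most; a lower member is named in the gas phase in 314 pairs; in the conductor-like model of toluene that member stays lower in 302, gives way in none, and the call is too close in 12; this pair is part of that count.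

For one more pair from the class, carry the difference in the gas phase over unchanged; eight times out of ten the difference in the conductor-like model of toluene lies within 0.5 kcal/mol of that; in 302 of the 314 ranked pairs the lower member stays the same; the 0.2 kcal/mol of a difference compares with 1.5 kcal/mol for a reaction energy on its own: at least double; the counts compare one setting with the other and give no verdict on the continuum model.

This pair: a change of 0.7 kcal/mol in the difference, outside the 0.5 kcal/mol that covers eight pairs in ten; and the trifluoromethyl member keeps the lower reaction energy from the gas phase to the conductor-like model of toluene.

How often such an estimate holds was counted on some computed cases of the class; for further cases it may hold less often.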